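`N#C[C:6]1(C#N)[CH:9]=[CH:5][CH:7]=[CH:2][CH2:3][S:8]1(=O)=O>>N#C[C:6](C#N)=[CH:9]/[CH:5]=[CH:7]\[CH:2]=[CH2:3].O=[S:8]=O`

`CC[C:6]1(CC)[CH:9]=[CH:5][CH:7]=[CH:2][CH2:3][S:8]1(=O)=O>>CC[C:6](CC)=[CH:9]/[CH:5]=[CH:7]\[CH:2]=[CH2:3].O=[S:8]=O`

Read from left to right, both reactions drawn here are of one class: each is a cheletropic loss of sulfur dioxide from a 2,7-dihydrothiepine 1,1-dioxide to a hexa-1,3,5-triene whose middle double bond is cis along the chain.

The cyano member and the ethyl member start from the same seven-membered ring skeleton, made of sulfur S8 and the six carbons C6, C9, C5, C7, C2 and C3, with two oxygens on S8. In each ring, C9-C5 and C7-C2 are drawn as double bonds, C3 is a methylene carbon, and S8 links C3 to C6. In both reactions two bonds break, C6-S8 and C3-S8, and the sulfur atom leaves the ring with its two oxygens. No bond joins two atoms that were previously unconnected. Within the remaining carbon chain, C6-C9, C5-C7 and C2-C3 each rise to a double bond, while C9-C5 and C7-C2 each drop to a single bond. The one change between the two reactions stands on C6, an atom that loses its bond to sulfur: C6 bears two cyano groups in the cyano member and two ethyl groups in the ethyl member. Each reaction gives sulfur dioxide and an open-chain triene running from C6 to C3, with the two groups on one terminal carbon, C6, and a methylene end at C3.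

Both members' barriers are counted from the reactant at its lowest located minimum; gaps of 1.0 kcal/mol or less are left uncalled; the geometries come from B3LYP-D3(BJ)/def2-SVP for both kinds of energy, the harmonic frequencies from the same level; the level B3LYP-D3(BJ)/def2-SVP and the gas phase hold for every barrier here; a zero-point-corrected energy holds the electronic energy and the zero-point energy of the harmonic vibrations.

The barriers in electronic energy are 8.9 kcal/mol for the cyano member and 18.8 kcal/mol for the ethyl member: the cyano member has the lower one, by 9.9 kcal/mol.

In the zero-point-corrected energy the barrier is 7.0 kcal/mol for the cyano member and 16.1 kcal/mol for the ethyl member: the cyano member has the lower one, by 9.1 kcal/mol.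

Going from electronic energy to the zero-point-corrected energy, the barrier of the cyano member moves by -1.9 kcal/mol, that of the ethyl member by -2.7 kcal/mol; with its sign, as the ethyl member's barrier less the cyano member's, the gap reads +9.9 kcal/mol and then +9.1 kcal/mol: a move of 0.8 kcal/mol.

Among 128 counted pairs that 92 reactions of the class form, a gap moves by 0.1 kcal/mol in the median where a barrier moves by 2.8 kcal/mol (sizes alone), and by 0.2 kcal/mol or less in eight pairs of ten; of the 67 pairs whose gap is called in electronic energy, the order is kept in the zero-point-corrected energy by 62, turned round by none and too close to call for 5; the count holds this pair too.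

Turning to a further pair of the class, the gap in the zero-point-corrected energy is usually found within 0.2 kcal/mol of the gap in electronic energy; against a gap's 0.1 kcal/mol, a barrier's own median move is 2.8 kcal/mol: twice as much or more; how true the harmonic treatment is lies outside these numbers.

Worked on this pair: a move of 0.8 kcal/mol, beyond the 0.2 kcal/mol that eight of ten keep; and the order stands: the lower barrier is the cyano member's in electronic energy and in the zero-point-corrected energy.

How often such an estimate holds was counted on some computed cases of the class; for further cases it may hold less often.

On the same geometries the more reliable ωB97M-V/def2-TZVP gives electronic barriers of 24.1 kcal/mol for the cyano member and 34.6 kcal/mol for the ethyl member.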